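`CC[C:9]#[N+:1][O-:3].C[C:8]#[C:5]Br>>CC[c:9]1[n:1][o:3][c:5](Br)[c:8]1C`

`CC[C:9]#[N+:1][O-:3].COC[C:5]#[C:8]C>>CC[c:9]1[n:1][o:3][c:5](COC)[c:8]1C`

Each of the two reactions drawn here, read from left to right, is a 1,3-dipolar cycloaddition of a nitrile oxide to an alkyne.

What stays the same in both reactions is the nitrile oxide, propanenitrile oxide: an ethyl group stands on C9, C9 is triply bonded to N1, and N1, with a formal positive charge, is joined to O3, with a formal negative charge. The alkyne has one end in common as well: a methyl group stands on C8, which is triply bonded to C5. In both members two bonds form, C9-C8 and O3-C5, and each end of the nitrile oxide is joined to one end of the alkyne. No bond is drawn as broken. The atoms C9, N1, O3, C5 and C8 close a five-membered ring, in which C9-N1, C8-C5 and N1-O3 are ring bonds. The one group that is changed stands on C5. In the bromo member it is a bromine atom; in the methoxymethyl member it is a methoxymethyl group, joined through its methylene carbon. C5 is an atom that receives a new bond, O3-C5, and the changed group therefore stands directly on a reacting atom. The products are isoxazoles with three substituents: ethyl on C9, methyl on C8 and the changed group on C5, which in the ring is bonded to O3 and C8.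

The numbers compared are electronic energies in the gas phase; the geometries come from B3LYP-D3(BJ)/def2-SVP for both levels; at 1.0 kcal/mol or less a gap counts as too close to call; a barrier means, for both members, the height above the separated molecules. At B3LYP-D3(BJ)/def2-SVP the barrier is 14.3 kcal/mol for the bromo member and 11.5 kcal/mol for the methoxymethyl member, a gap of 2.8 kcal/mol with the methoxymethyl member as the lower. The bromo member's barrier stands at 16.4 kcal/mol and the methoxymethyl member's at 14.1 kcal/mol at B3LYP-D3(BJ)/def2-TZVP: the two lie 2.3 kcal/mol apart, and the methoxymethyl member has the lower barrier. With the change of level the bromo member's barrier moves by +2.1 kcal/mol and the methoxymethyl member's by +2.6 kcal/mol; with its sign, as the methoxymethyl member's barrier less the bromo member's, the gap reads -2.8 kcal/mol and then -2.3 kcal/mol: a move of 0.5 kcal/mol. Over 342 counted pairs, made of 234 reactions of this class, a barrier's move has a median size of 2.6 kcal/mol, a gap's move one of 0.3 kcal/mol, and eight of ten gaps move by no more than 0.8 kcal/mol; of the 180 pairs whose gap is called at B3LYP-D3(BJ)/def2-SVP, the order at B3LYP-D3(BJ)/def2-TZVP is the same in 157, the reverse in none and too close to call in 23; the class's count takes in this pair too. For a further pair of this class, what the gap is at B3LYP-D3(BJ)/def2-SVP serves as the estimate at B3LYP-D3(BJ)/def2-TZVP, and eight of ten stay within 0.8 kcal/mol of that; against a gap's 0.3 kcal/mol, a barrier's own median move is 2.6 kcal/mol: twice as much or more; the 0.8 kcal/mol comes from the spread of the gaps' moves and says nothing of the error of either level. This pair's own move of the gap, 0.5 kcal/mol, lies within the 0.8 kcal/mol that covers eight cases of ten; the pair's order holds: the methoxymethyl member has the lower barrier at B3LYP-D3(BJ)/def2-SVP and at B3LYP-D3(BJ)/def2-TZVP.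

How often such an estimate holds was counted on some computed cases of the class; for further cases it may hold less often.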